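`CC[C:8](C)=[N+:2]=[N-:1].COC(=O)CC[C:7]#[CH:3]>>CC[C@@:8]1(C)[N:2]=[N:1][C:7](CCC(=O)OC)=[CH:3]1`

`CC[C:8](C)=[N+:2]=[N-:1].C1COC(C[C:7]#[CH:3])O1>>CC[C@:8]1(C)[N:2]=[N:1][C:7](CC2OCCO2)=[CH:3]1`

The two reactions drawn here belong to one class: read from left to right, each is a 1,3-dipolar cycloaddition of a diazo compound to an alkyne.

Same in both: the diazo compound, where C8 carries a methyl and an ethyl group and is double-bonded to N2, with N1 at the end of the chain C8, N2, N1. Also the same: a terminal alkyne, with a hydrogen on C3 and a carbon chain on C7. Two bonds form, C8-C3 and N1-C7, and none breaks. C8-N2 drops to a single bond. C3-C7 is triple in the alkyne and double in the product.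

Now the one group that differs. In the (methoxycarbonyl)methyl member, C7 carries a methylene, and that methylene carries the (methoxycarbonyl)methyl group, a methyl ester at the end of the chain. In the 1,3-dioxolan-2-yl member, the methylene on C7 carries a 1,3-dioxolan-2-yl group: a saturated five-membered ring with two oxygens, attached through the carbon between them. In both, the changed group sits further off: one methylene stands between it and C7.

Each product is a five-membered ring of C8, N2, N1, C7 and C3, with double bonds N2 to N1 and C7 to C3. C8 keeps its methyl and ethyl groups, C3 its hydrogen, and C7 carries its member's side chain, intact.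

Both members' barriers are counted from the separated molecules; at 1.0 kcal/mol or less a gap counts as too close to call; the barriers are given in electronic energy, in the gas phase; each structure is the one optimised at B3LYP-D3(BJ)/def2-SVP, whatever the level of its energy. The (methoxycarbonyl)methyl member's barrier stands at 6.6 kcal/mol and the 1,3-dioxolan-2-yl member's at 7.9 kcal/mol at B3LYP-D3(BJ)/def2-SVP; between the two lies a gap of 1.3 kcal/mol, the (methoxycarbonyl)methyl member being the lower. For the (methoxycarbonyl)methyl member the barrier at ωB97M-V/def2-TZVP is 11.0 kcal/mol, for the 1,3-dioxolan-2-yl member it is 11.6 kcal/mol, a gap of 0.6 kcal/mol: too close to call. With the change of level the (methoxycarbonyl)methyl member's barrier moves by +4.4 kcal/mol and the 1,3-dioxolan-2-yl member's by +3.7 kcal/mol; the 1,3-dioxolan-2-yl member's barrier less the (methoxycarbonyl)methyl member's makes a gap of +1.3 kcal/mol before the change and of +0.6 kcal/mol after, a move of 0.7 kcal/mol. For the 407 pairs counted in this class, which 380 reactions make up, a barrier's move has a median size of 3.6 kcal/mol, a gap's move one of 0.4 kcal/mol, and eight of ten gaps move by no more than 1.1 kcal/mol; among the 282 pairs with a called gap at B3LYP-D3(BJ)/def2-SVP the order is the same at ωB97M-V/def2-TZVP for 258, the other way round for 5 and too close to call for 19; this pair is among those counted. As for a further pair of this class, the estimate of the gap at ωB97M-V/def2-TZVP is the gap at B3LYP-D3(BJ)/def2-SVP, to within 1.1 kcal/mol in eight cases of ten; the barriers themselves move at least twice as far: 3.6 kcal/mol in the median against 0.4 kcal/mol; the 1.1 kcal/mol comes from the spread of the gaps' moves and says nothing of the error of either level. The gap of this pair moves by 0.7 kcal/mol, which lies within the 1.1 kcal/mol that covers eight cases of ten; the order of the two is called at B3LYP-D3(BJ)/def2-SVP and too close to call at ωB97M-V/def2-TZVP.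

How often such an estimate holds was counted on some computed cases of the class; for further cases it may hold less often.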